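Two bonds have to be made in `O=[C:4]=[C:7](F)F.CC(C)(C)[C:8]#[CH:5]>>CC(C)(C)[C:8]1=[CH:5][C:7](F)(F)[C:4]1=O`: C7-C5 and C4-C8. The step drawn here, read from left to right, is a [2+2] cycloaddition of a ketene with an alkyne to a cyclobutenone.

Note to self, left side first. The ketene `O=[C:4]=[C:7](F)F` is difluoroketene, and its two reacting atoms are C4, the carbonyl carbon, and C7, the carbon bearing both fluorines. The alkyne `[CH:5]#[C:8]C(C)(C)C` is a terminal one: its reacting atoms are C5, which bears the lone hydrogen, and C8, which bears the tert-butyl group. On the right, the product `CC(C)(C)[C:8]1=[CH:5][C:7](F)(F)[C:4]1=O` is one molecule with a four-membered ring. The ring runs C4, C8, C5, C7 and back to C4.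

Now the pairing. C7-C5 forms between the fluorine-bearing carbon and the hydrogen-bearing alkyne carbon. C4-C8 forms between the carbonyl carbon and the alkyne carbon with the tert-butyl group. The drawing shows no bond lost outright: C7-C4 drops to a single bond, and C8-C5 drops to a double bond. Each of the four reacting carbons gains one new bonding partner. Worth remembering for the regiochemistry: the tert-butyl carbon ends up bonded to the carbonyl carbon, and the carbon with the two fluorines lies across the ring from it.

Geometries, harmonic frequencies and energies are all computed at B3LYP-D3(BJ)/def2-SVP in the gas phase; a reaction energy here is the product side's energy less the reactant side's, taken between the separate, relaxed molecules of the two sides; the class is one in which two molecules become one; each species counts as an ideal gas at 1 atm, 298.15 K. A correction of +16.4 kcal/mol leads from this step's reaction energy of -75.0 kcal/mol in electronic energy to -58.6 kcal/mol in free energy. The entropy term alone comes to +13.4 kcal/mol: the product is one molecule where two moved and turned freely, and that motion is now vibration; the remaining +3.0 kcal/mol of the correction comes from zero-point energy and thermal enthalpy. Leaving the class aside and counting all 22,021 computed steps in which two molecules become one, none larger than 28 non-hydrogen atoms, +18.1 kcal/mol is the median correction, and from +16.1 kcal/mol to +19.7 kcal/mol lie four in five; a step of an unknown class can go by this: add 18.1 kcal/mol to its electronic reaction energy, give or take 2.0 kcal/mol. The margin is too narrow for some kinds of joining, though, whose correction is only about 15 kcal/mol. In this class by itself 76 steps are counted: a median correction of +15.9 kcal/mol, with four in five from +15.0 kcal/mol to +17.3 kcal/mol; this step lies inside that range. The class's rule gives a further step's reaction energy in free energy as its electronic reaction energy plus 15.9 kcal/mol, give or take 1.4 kcal/mol (how far that range reaches from its median); a margin here is on the correction alone, not on the reaction energy's own accuracy. Worked on this step, the rule by the count of molecules gives -56.9 kcal/mol; computed: -58.6 kcal/mol; 1.7 kcal/mol apart, inside the count's margin of 2.0 kcal/mol. The class's rule on this step: -75.0 kcal/mol plus 15.9 kcal/mol gives -59.1 kcal/mol, 0.5 kcal/mol from the computed -58.6 kcal/mol, inside the class's margin of 1.4 kcal/mol; on this step the class's rule is the closer of the two.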